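Take the step as drawn and read the groups on and next to its reacting atoms: `C[N-:5][N+:3]#[C:9]C(F)(F)F.CCO[C:2]#[CH:1]>>CCO[c:2]1[c:9](C(F)(F)F)[n:3][n:5](C)[cH:1]1`. As drawn, from left to right, this step is a 1,3-dipolar cycloaddition of a nitrile imine to an alkyne. What do you see in the nitrile imine? A chain of three reacting atoms, N5, N3 and C9. N5 bears a methyl group and the formal negative charge, N3 bears the formal positive charge and a triple bond to C9, and C9 bears a trifluoromethyl group. And the alkyne? C2 bears an ethoxy group through its oxygen, and C1 is the terminal carbon with its one hydrogen. Which bonds must form? Two: C9-C2 joins the carbon with the trifluoromethyl group to the carbon with the ethoxy group, and N5-C1 joins the methylated nitrogen to the terminal carbon. What is new in the product? A five-membered ring of two nitrogens and three carbons, with the two triple bonds of the reactants now standing as ring bonds, the ethoxy and trifluoromethyl groups on neighbouring ring carbons, and the formal charges gone. Gas phase, electronic energies, barriers from the separated molecules; the geometries come from B3LYP-D3(BJ)/def2-SVP. -1.9 kcal/mol: by so much this step's barrier moves from M06-2X/def2-TZVP, 11.1 kcal/mol, to ωB97M-V/def2-TZVP, 9.2 kcal/mol. Of its class 112 steps are computed alike: for them that move has a median of -1.5 kcal/mol, and eight of ten lie between -2.1 kcal/mol and -1.1 kcal/mol: this step lies inside that span. Add the class's median to a barrier at M06-2X/def2-TZVP: in eight of ten or more of these steps the sum lay within 0.6 kcal/mol of the barrier at ωB97M-V/def2-TZVP; on a next step of the class allow for as much. On this step itself the barrier at M06-2X/def2-TZVP lies 1.9 kcal/mol from the one at ωB97M-V/def2-TZVP; the median added brings it to 9.6 kcal/mol, 0.4 kcal/mol away: within the allowance. The 112 steps counted include this step.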